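Start with the groups on the reacting atoms, as drawn here: `CC(=O)[CH:4]=[N+:5]=[N-:3].COC(=O)C[C:2]#[C:6]C>>COC(=O)C[C:2]1=[C:6](C)[N:3]=[N:5][C@@H:4]1C(C)=O`. C4 carries one hydrogen and an acetyl group, and it is bonded to N5, the middle nitrogen of the diazo unit, with N3 at the end of the chain. What sits on the alkyne? C2 bears a methylene joined to the methyl ester group, and C6 bears a methyl group. The step drawn here, read from left to right, is a 1,3-dipolar cycloaddition of a diazo compound to an alkyne. Two bonds form, C4-C2 and N3-C6, and they close a ring of five atoms. C4-N5 drops to a single bond, and C2-C6, drawn triple on the left, stands double on the right.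

How high is the climb to the saddle point? And when you hear "the barrier", which number is meant? Let us fix the terms: unless something else is named, an energy here is an electronic energy at ωB97M-V/def2-TZVP on geometries from B3LYP-D3(BJ)/def2-SVP in the gas phase and a barrier is counted from the separated molecules. Here the calculation gives a barrier that comes to 17.2 kcal/mol in electronic energy above the separated molecules at ωB97M-V/def2-TZVP//B3LYP-D3(BJ)/def2-SVP in the gas phase.

What happens when you add the zero-point energy? You arrive at a barrier that comes to 18.5 kcal/mol in electronic energy with zero-point energy above the separated molecules at ωB97M-V/def2-TZVP//B3LYP-D3(BJ)/def2-SVP in the gas phase. Move on to enthalpy and you reach a barrier that comes to 17.8 kcal/mol in enthalpy above the separated molecules at ωB97M-V/def2-TZVP//B3LYP-D3(BJ)/def2-SVP in the gas phase. The free energy of activation is the free energy of the saddle point minus that of the separated molecules in their standard state, at a given temperature. For this step you get a barrier that comes to 32.7 kcal/mol in free energy (harmonic, 1 atm) above the separated molecules at ωB97M-V/def2-TZVP//B3LYP-D3(BJ)/def2-SVP in the gas phase. Change the treatment of the low modes and you read a barrier that comes to 32.8 kcal/mol in free energy (low modes after Grimme, 1 atm) above the separated molecules at ωB97M-V/def2-TZVP//B3LYP-D3(BJ)/def2-SVP in the gas phase. Change the standard state and these two turn into a barrier that comes to 30.8 kcal/mol in free energy (harmonic, 1 M) above the separated molecules at ωB97M-V/def2-TZVP//B3LYP-D3(BJ)/def2-SVP in the gas phase and a barrier that comes to 30.9 kcal/mol in free energy (low modes after Grimme, 1 M) above the separated molecules at ωB97M-V/def2-TZVP//B3LYP-D3(BJ)/def2-SVP in the gas phase.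

And the level of theory? On this point, with the saddle point and the minima on both sides kept as optimised at B3LYP-D3(BJ)/def2-SVP, the barrier in electronic energy above the separated molecules in the gas phase comes to 12.1 kcal/mol at B3LYP-D3(BJ)/def2-SVP, 16.8 kcal/mol at M06-2X/6-311+G(d,p), 19.4 kcal/mol at M06-2X/def2-TZVP, 20.6 kcal/mol at ωB97X-D/def2-TZVP and 17.2 kcal/mol at ωB97M-V/def2-TZVP. Taken one at a time, going from B3LYP-D3(BJ)/def2-SVP to M06-2X/6-311+G(d,p)//B3LYP-D3(BJ)/def2-SVP, in electronic energy in the gas phase, raises the barrier, counted from the separated molecules, by 4.7 kcal/mol. Next, going from B3LYP-D3(BJ)/def2-SVP to M06-2X/def2-TZVP//B3LYP-D3(BJ)/def2-SVP, in electronic energy in the gas phase, raises the barrier, counted from the separated molecules, by 7.3 kcal/mol. Then, going from B3LYP-D3(BJ)/def2-SVP to ωB97X-D/def2-TZVP//B3LYP-D3(BJ)/def2-SVP, in electronic energy in the gas phase, raises the barrier, counted from the separated molecules, by 8.5 kcal/mol.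

What about a continuum medium? Going from the gas phase to a conductor-like polarizable continuum model of acetonitrile at B3LYP-D3(BJ)/def2-SVP, in electronic energy, raises the barrier, counted from the separated molecules, by 4.9 kcal/mol, and going from the gas phase to the SMD (solvation model based on density) continuum model of acetonitrile at B3LYP-D3(BJ)/def2-SVP, in electronic energy, raises the barrier, counted from the separated molecules, by 4.8 kcal/mol. For toluene, going from the gas phase to a conductor-like polarizable continuum model of toluene at B3LYP-D3(BJ)/def2-SVP, in electronic energy, raises the barrier, counted from the separated molecules, by 2.7 kcal/mol, and going from the gas phase to the SMD (solvation model based on density) continuum model of toluene at B3LYP-D3(BJ)/def2-SVP, in electronic energy, raises the barrier, counted from the separated molecules, by 2.8 kcal/mol.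

Where does the step lead? The step shows a -44.5 kcal/mol reaction energy in electronic energy between the minima at the two ends of the path at ωB97M-V/def2-TZVP//B3LYP-D3(BJ)/def2-SVP in the gas phase. The step has a -39.2 kcal/mol reaction energy in electronic energy between the minima at the two ends of the path at B3LYP-D3(BJ)/def2-SVP in the gas phase.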